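`CC[C:3]#[N+:1][CH2-:9].C[C:8]#[C:7]c1ccc(Cl)cc1`

The bonds to be made are C3-C7 and C9-C8, and the drawing `CC[C:3]#[N+:1][CH2-:9].C[C:8]#[C:7]c1ccc(Cl)cc1>>CC[C:3]1=[N:1][CH2:9][C:8](C)=[C:7]1c1ccc(Cl)cc1` has none that must be broken outright. The step drawn here, read from left to right, is a 1,3-dipolar cycloaddition of a nitrile ylide to an alkyne. The nitrile ylide `[CH2-:9][N+:1]#[C:3]CC` reacts through a chain of three atoms: C3, N1 and C9. N1 carries the formal positive charge, and C9, a methylene carbon, carries the formal negative charge. N1 is joined to C3 by a triple bond and to C9 by a single bond, and C3 bears an ethyl group. The two carbon ends of this chain, C3 and C9, are the atoms that take up the new bonds; N1, between them, takes up none. The alkyne `C[C:8]#[C:7]c1ccc(Cl)cc1` has two unlike ends. C7 bears a para-chlorophenyl group, and C8 bears a methyl group. As drawn, C3 is paired with C7, the carbon with the aryl group, and C9 with C8, the carbon with the methyl group. The product `CC[C:3]1=[N:1][CH2:9][C:8](C)=[C:7]1c1ccc(Cl)cc1` is a neutral five-membered ring made up of C3, N1, C9, C8 and C7, and the formal charges of the ylide are gone from it. A double bond now joins C3 and N1, and C7-C8 is a double bond in place of the triple bond of the alkyne. C3 now bears the ethyl group, N1 and C7; C9 is a methylene carbon between N1 and C8. Both barriers are electronic energies in the gas phase, counted from the separated molecules, on geometries from B3LYP-D3(BJ)/def2-SVP. Between M06-2X/def2-TZVP and ωB97M-V/def2-TZVP this step's barrier moves by -0.7 kcal/mol: from 9.7 kcal/mol to 9.0 kcal/mol. In its class, 143 steps computed alike, the same change comes to -0.4 kcal/mol in the median and to between -0.7 kcal/mol and 0.0 kcal/mol in eight of ten: this step lies at the lower edge of that span. The class's median move is small, -0.4 kcal/mol, so it is the allowance that counts; for a next step computed alike expect the barrier at ωB97M-V/def2-TZVP within 0.4 kcal/mol of its barrier at M06-2X/def2-TZVP plus the class's median: the sum lay that near in eight of ten or more of the steps counted. Left as it stands, this step's 9.7 kcal/mol at M06-2X/def2-TZVP lies 0.7 kcal/mol from its barrier at ωB97M-V/def2-TZVP; once the median is added the distance is 0.3 kcal/mol (the sum: 9.3 kcal/mol): within the allowance. None of the 143 steps counted is this step.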